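`N1(C([NH:2][C@H:6]2[CH2:8][N:1]([CH2:3][CH2:4][CH2:7]2)[CH2:5]C)=O)CCN(CC1)c1ccccc1`

The ring around N1 is the part that moves, and its atoms run C3-C4-C7-C6-C8-N1. You asked what it costs this ring to step out of its starting shape, and here is the whole molecule: `N1(C([NH:2][C@H:6]2[CH2:8][N:1]([CH2:3][CH2:4][CH2:7]2)[CH2:5]C)=O)CCN(CC1)c1ccccc1` Follow the drawing outward from that ring: N1 carries an ethyl group through C5, and C6 carries N2, which leads through a carbonyl to the phenyl-bearing ring. The motion is a piperidine ring passing out of its chair. In the chair, N2 on C6 is axial and C5 on N1 is equatorial. A chair with an axial group need not be the lower of the ring's two chairs. Behind the energies and coordinates stands OrbMol v2, a neural network potential.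

The forecaster began from a cyclohexane-like chair climbing to a half-chair-like crest and on to a twist-boat, and took that cost as the baseline. It reasoned that N1 softened this a little, as its torsions were cheaper and it could flatten or invert. The axial N2 seemed only mildly crowded, its partners across the ring being a hydrogen on C4 and the lone pair on N1, so little was to be gained on leaving the chair. With the ethyl group equatorial, that lone pair sat on the same face as N2, and the forecaster thought the urea hydrogen on N2 could lean toward N1 in a weak contact that steadied the start. It judged that this contact was stretched at the crest and could partly return in the twist-boat, where the C6-C8 torsion could adjust, while the ethyl group, the carbonyl and the distant phenyl-bearing ring stayed spectators. It therefore settled on a normal barrier, nudged up slightly by the lost contact, with a twist-boat well above the start.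

Now for the calculation. The two minima are a chair and a twist-boat. The potential stands in for ωB97M-V with def2-TZVPD. Track the ring along the path by its pucker and by the geometry at N1. The total pucker of the ring is 0.58 Å in the chair, 0.61 Å at the saddle point and 0.80 Å in the twist-boat. In the chair the angle sum at N1 is about 335°, at the transition state 332°, in the twist-boat about 335°. Numbers mean gas-phase electronic energy, measured from the starting minimum. Your answer is that leaving the chair costs a 10.4 kcal/mol barrier. The barrier rests on a single starting conformer. The end lies 5.4 kcal/mol above the start. From the twist-boat, the saddle point sits 5.0 kcal/mol for the reverse step away. Now hold the forecast against those results. On the barrier the forecaster gave 10.5 kcal/mol, which is 0.1 kcal/mol too high. On the end minus the start the forecaster said 6.0 kcal/mol, which is 0.6 kcal/mol too high. Keep the reach of this answer in view as well. Other ways out of this chair, and the other chair, were not computed.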